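`COC/[CH:1]=[CH:6]/[CH2:8][S@@:2](C)=[O:3]`

A methoxymethyl group sits on C1, one end of the carbon-carbon double bond; the other end, C6, is joined to the methylene carbon C8, and C8 carries the sulfur S2, which bears a methyl group and the oxygen O3. The step as drawn is `COC/[CH:1]=[CH:6]/[CH2:8][S@@:2](C)=[O:3]>>COC[C@H:1]([CH:6]=[CH2:8])[O:3][S:2]C`. On the right, O3 stands on C1, beside the methoxymethyl group, and S2 has kept its methyl group and is bonded to O3. The new bond C1-O3 forms and C8-S2 breaks. C6-C8 rises to a double bond, C1-C6 drops to a single bond, and S2-O3 drops to a single bond. The stereocentre of the reactant as drawn is S2, that of the product C1. At the saddle point the reacting atoms C1, C6, C8, S2 and O3 form a ring of five atoms.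

As drawn, from left to right, this step is a [2,3]-sigmatropic rearrangement of an allylic sulfoxide or selenoxide (the Mislow-Evans type).

The saddle point and the minima on both sides were optimised at B3LYP-D3(BJ)/def2-SVP in gas phase, and each other level is a single point on those geometries. How high does the saddle point lie above the reactant? What does a change of level do to that figure, when only the basis set differs and when functional and basis set both differ? The discussion here concerns this one saddle point and these levels alone. Unless something else is named, barriers are counted from the reactant at its lowest located minimum and given in electronic energy, in the gas phase, at B3LYP-D3(BJ)/def2-SVP.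

One single-point level differs from the geometry's own in its basis set alone. Here, with B3LYP-D3(BJ)/def2-SVP as the reference, B3LYP-D3(BJ)/6-31G(d)//B3LYP-D3(BJ)/def2-SVP gives a barrier, counted from the reactant at its lowest located minimum, that is 1.9 kcal/mol higher, in electronic energy in the gas phase. The other single-point level differs in both functional and basis set. For that level, with B3LYP-D3(BJ)/def2-SVP as the reference, ωB97M-V/def2-TZVP//B3LYP-D3(BJ)/def2-SVP gives a barrier, counted from the reactant at its lowest located minimum, that is 12.9 kcal/mol higher, in electronic energy in the gas phase. Now the barriers themselves: one set of structures, the saddle point and the minima on both sides as optimised at B3LYP-D3(BJ)/def2-SVP, gives a barrier in electronic energy above the reactant at its lowest located minimum in the gas phase of 12.5 kcal/mol at B3LYP-D3(BJ)/def2-SVP, 14.4 kcal/mol at B3LYP-D3(BJ)/6-31G(d) and 25.4 kcal/mol at ωB97M-V/def2-TZVP.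

Where does the product lie relative to the reactant at each of these levels? The geometry's own level comes first, with a reaction energy that comes to -10.0 kcal/mol between the reactant and the product, each at its lowest located minimum, in electronic energy at B3LYP-D3(BJ)/def2-SVP in the gas phase. Then stands a reaction energy that comes to -6.9 kcal/mol between the reactant and the product, each at its lowest located minimum, in electronic energy at B3LYP-D3(BJ)/6-31G(d)//B3LYP-D3(BJ)/def2-SVP in the gas phase. The remaining single point brings a reaction energy that comes to -0.1 kcal/mol between the reactant and the product, each at its lowest located minimum, in electronic energy at ωB97M-V/def2-TZVP//B3LYP-D3(BJ)/def2-SVP in the gas phase. By experiment, the equilibrium between an allylic sulfoxide and its sulfenate usually lies on the side of the sulfoxide.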